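I start with the drawing: `F/[CH:5]=[CH:3]/COC/[CH:9]=[CH:2]/[C:8](Cl)=[CH2:7]>>F[C@H:5]1[CH2:7][C:8](Cl)=[CH:2][C@H:9]2COC[C@@H:3]21`. Fluorine sits on C5. C3, the other end of that double bond, carries the tether: a methylene, an ether oxygen and a second methylene. That tether ends on C9. Chlorine sits on C8. C7 is a methylene end, joined by a double bond to C8. C8 is joined by a single bond to C2, and C2 by a double bond to C9. So I read four carbons in a row, C7, C8, C2 and C9, with two double bonds among them, and a third double bond at the other end of the tether.

The step drawn here, read from left to right, is an intramolecular Diels-Alder reaction.

Now the bonds. C7-C5 forms. C9-C3 forms. That makes two new bonds. C8-C2 rises to a double bond. C7-C8 drops to a single bond. C2-C9 drops to a single bond. C5-C3 drops to a single bond. At the saddle point the two rings meet at a reacting carbon-carbon bond, and the ring fusion there is trans.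

I keep these structures from here on. The saddle point and the minima on both sides were optimised at B3LYP-D3(BJ)/def2-SVP in the gas phase. Every other level is a single point on those geometries. For the energies, unless the sentence names something else, read every energy as electronic energy at B3LYP-D3(BJ)/def2-SVP in the gas phase and every barrier as measured from the reactant at its lowest located minimum.

What is open? How high is the barrier? What does each other level do to it? And where does the product lie at each level? I take the shifts one level at a time.

To begin, set against B3LYP-D3(BJ)/def2-SVP, B3LYP/6-31G(d)//B3LYP-D3(BJ)/def2-SVP raises the barrier, counted from the reactant at its lowest located minimum, by 5.1 kcal/mol; both barriers are in electronic energy in the gas phase. Next, set against B3LYP-D3(BJ)/def2-SVP, B3LYP-D3(BJ)/def2-TZVP//B3LYP-D3(BJ)/def2-SVP raises the barrier, counted from the reactant at its lowest located minimum, by 1.8 kcal/mol; both barriers are in electronic energy in the gas phase. Turning to another level, set against B3LYP-D3(BJ)/def2-SVP, M06-2X/6-311+G(d,p)//B3LYP-D3(BJ)/def2-SVP raises the barrier, counted from the reactant at its lowest located minimum, by 2.9 kcal/mol; both barriers are in electronic energy in the gas phase. Then, set against B3LYP-D3(BJ)/def2-SVP, M06-2X/6-31G(d)//B3LYP-D3(BJ)/def2-SVP raises the barrier, counted from the reactant at its lowest located minimum, by 1.7 kcal/mol; both barriers are in electronic energy in the gas phase. Last, set against B3LYP-D3(BJ)/def2-SVP, M06-2X/def2-TZVP//B3LYP-D3(BJ)/def2-SVP raises the barrier, counted from the reactant at its lowest located minimum, by 4.1 kcal/mol; both barriers are in electronic energy in the gas phase.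

Now I want the barriers themselves, in the same order. How high is the climb each time? Keeping the structures of the saddle point and of the minima on both sides as B3LYP-D3(BJ)/def2-SVP gave them, the barrier in electronic energy above the reactant at its lowest located minimum in the gas phase is 27.3 kcal/mol at B3LYP-D3(BJ)/def2-SVP, 32.4 kcal/mol at B3LYP/6-31G(d), 29.1 kcal/mol at B3LYP-D3(BJ)/def2-TZVP, 30.2 kcal/mol at M06-2X/6-311+G(d,p), 29.0 kcal/mol at M06-2X/6-31G(d) and 31.4 kcal/mol at M06-2X/def2-TZVP.

One question remains: where does the product lie? I write down a reaction energy that comes to -35.1 kcal/mol between the reactant and the product, each at its lowest located minimum, in electronic energy at B3LYP-D3(BJ)/def2-SVP in the gas phase. Beside it I put a reaction energy that comes to -31.7 kcal/mol between the reactant and the product, each at its lowest located minimum, in electronic energy at B3LYP/6-31G(d)//B3LYP-D3(BJ)/def2-SVP in the gas phase. Then comes a reaction energy that comes to -30.0 kcal/mol between the reactant and the product, each at its lowest located minimum, in electronic energy at B3LYP-D3(BJ)/def2-TZVP//B3LYP-D3(BJ)/def2-SVP in the gas phase. I add a reaction energy that comes to -37.6 kcal/mol between the reactant and the product, each at its lowest located minimum, in electronic energy at M06-2X/6-311+G(d,p)//B3LYP-D3(BJ)/def2-SVP in the gas phase. Next I note a reaction energy that comes to -41.1 kcal/mol between the reactant and the product, each at its lowest located minimum, in electronic energy at M06-2X/6-31G(d)//B3LYP-D3(BJ)/def2-SVP in the gas phase. I end with a reaction energy that comes to -35.8 kcal/mol between the reactant and the product, each at its lowest located minimum, in electronic energy at M06-2X/def2-TZVP//B3LYP-D3(BJ)/def2-SVP in the gas phase.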